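A student asks: what does it take for this molecule to close its second ring, and how high is the barrier?

Let's begin with the groups around the reacting atoms in `Fc1ccc[n:6][c:9]1[N:5]=[N+:3]=[N-:2]>>Fc1ccc[n:6]2[n:2][n:3][n:5][c:9]12`. C9 of the pyridine ring carries the azide group through N5, N6 is the ring nitrogen beside C9, and the fluorine sits on the ring carbon at the other side of C9. Follow the chain out from C9: N5, then N3, then N2 at the free end.

As drawn, from left to right, this step is an azide-tetrazole ring closure.

The two atoms that have to meet are N2 and N6. One new bond forms, N6-N2, and as drawn no bond breaks. The drawn product has a five-membered ring fused to the six-membered pyridine ring.

The forecaster reasoned that the azide must bend at N3 for N2 to swing in toward N6. It reasoned that N6 must also give up some of its lone-pair character in the ring. The forecaster expected these two costs to make up the barrier. The forecaster thought the fluorine would lower the nucleophilicity of N6 and make the attack a little harder; it judged that effect small. It expected a long forming bond at the transition state since the azide bending should carry the cost.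

Now the transition state itself. The optimised structure has N6-N2 measuring 1.97 Å at the transition state, beside N6-N2 measuring 1.35 Å at the product end of the path. The blind forecast of 2.05 Å for N6-N2 at the transition state came out 0.08 Å too long, which counts as a hit.

To say how far each bond has moved, one convention: by bond order is meant the Wiberg bond order in the IAO basis, by charge the IAO charge, at B3LYP-D3(BJ)/def2-SVP. The calculation shows a bond order of 0.46 for N6-N2 at the transition state, a bond order of 1.19 for C9-N5 and a bond order of 2.09 for N3-N2. N6-N2 has covered 38% of the way to its product bond order. This is an early transition state, and along the path the bonds change in one stage.

Next comes the climb, and with it a convention: barriers are counted from the minimum at the reactant end of the path; unless something else is named they are given in electronic energy, in the gas phase, at ωB97M-V/def2-TZVP//B3LYP-D3(BJ)/def2-SVP. The climb to the saddle point comes out as a barrier of 20.4 kcal/mol in electronic energy above the minimum at the reactant end of the path at ωB97M-V/def2-TZVP//B3LYP-D3(BJ)/def2-SVP in the gas phase. Regarding the height, the blind forecast of 22.0 kcal/mol for the barrier in electronic energy above the minimum at the reactant end of the path at ωB97M-V/def2-TZVP//B3LYP-D3(BJ)/def2-SVP in the gas phase came out 1.6 kcal/mol too high, which counts as a hit. The step ends with a reaction energy in electronic energy between the minima at the two ends of the path at ωB97M-V/def2-TZVP//B3LYP-D3(BJ)/def2-SVP in the gas phase that comes to -3.5 kcal/mol.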